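`C[Si](C)(C)[C:2]1=[C:3](C)[N:9](C)[C:10](=[O:1])[C:4]1=O>>C[Si](C)(C)[C:2](/[C:3](C)=[N:9]/C)=[C:4]=O.[C-:10]#[O+:1]`

`C[C:3]1=[C:2](C(F)(F)F)[C:4](=[O:6])[C:10](=[O:1])[N:9]1C>>C/[C:3]([C:2](C(F)(F)F)=[C:4]=[O:6])=[N:9]\C.[C-:10]#[O+:1]`

One class holds both reactions shown: taken from left to right as drawn, either one is a loss of carbon monoxide from a pyrrole-2,3-dione to an imidoylketene.

One group separates the two drawings: the trimethylsilyl member carries a trimethylsilyl group on C2, and the trifluoromethyl member carries a trifluoromethyl group there. The left-hand side of each reaction is a single molecule, a five-membered ring with two neighbouring carbonyl groups. The right-hand side is two molecules: an open-chain imidoylketene and carbon monoxide. In both reactions, two bonds break, N9-C10 and C10-C4, and this opens the ring and releases C10 with its oxygen O1 as the carbon monoxide. C10-O1, drawn double on the left, is drawn triple on the right, with a formal negative charge on C10 and a formal positive charge on O1. No new link forms between atoms that were unconnected on the left. N9-C3 rises to a double bond, C4-C2 rises to a double bond, and C2-C3 drops to a single bond. The changed group stands directly on C2 on both sides, so it sits on an atom whose bonds change. On the left, C2 is a ring carbon; on the right, it is the chain carbon between C3 and C4. C4, an end of the broken C10-C4 bond, is the neighbour of C2.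

A reaction energy is, for both members, the difference between the separate, relaxed molecules of the two sides, left-hand side subtracted from right-hand side; lower means more negative or less positive, and a lower member is named only where the two differ by more than 1.0 kcal/mol; the same structures, those optimised at B3LYP-D3(BJ)/def2-SVP, are used at both levels; neither the kind of energy nor the medium changes: each number is an electronic reaction energy in the gas phase.

At M06-2X/def2-TZVP, 24.6 kcal/mol is computed as the reaction energy of the trimethylsilyl member, 32.7 kcal/mol as that of the trifluoromethyl member; the difference comes to 8.1 kcal/mol, and the lower value belongs to the trimethylsilyl member.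

The trimethylsilyl member's reaction energy at ωB97M-V/def2-TZVP amounts to 25.3 kcal/mol, the trifluoromethyl member's to 32.6 kcal/mol: a difference of 7.3 kcal/mol, and the trimethylsilyl member lies lower.

The difference, the trifluoromethyl member's reaction energy less the trimethylsilyl member's, is itself a reaction energy: that of a formal exchange, the trifluoromethyl member's reaction run forwards and the trimethylsilyl member's run backwards.

Putting ωB97M-V/def2-TZVP in place of M06-2X/def2-TZVP shifts the trimethylsilyl member's reaction energy by +0.7 kcal/mol and the trifluoromethyl member's by -0.1 kcal/mol; with its sign, the difference is +8.1 kcal/mol before and +7.3 kcal/mol after the change, 0.8 kcal/mol apart.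

For 202 pairs from 139 reactions of the class, by size, reaction energies shift by 0.3 kcal/mol in the median and differences change by 0.3 kcal/mol; eight in ten differences change by no more than 0.7 kcal/mol; a lower member is named at M06-2X/def2-TZVP in 144 pairs; at ωB97M-V/def2-TZVP that member stays lower in 136, gives way in none, and the call is too close in 8; this pair is part of that count.

If a further pair from the class is to be judged, the difference at M06-2X/def2-TZVP serves as the estimate at ωB97M-V/def2-TZVP, to within 0.7 kcal/mol eight times out of ten; in 136 of the 144 ranked pairs the lower member stays the same; for a single reaction energy the median shift, 0.3 kcal/mol, is not above the 0.3 kcal/mol by which a difference changes; the counts compare one setting with the other and give no verdict on either level.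

This pair: a change of 0.8 kcal/mol in the difference, outside the 0.7 kcal/mol that covers eight pairs in ten; at M06-2X/def2-TZVP as at ωB97M-V/def2-TZVP, the lower reaction energy belongs to the trimethylsilyl member.

How often such an estimate holds was counted on some computed cases of the class; for further cases it may hold less often.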